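Bonds to make and break by atom label, straight off the drawing: `C[C:1](/[CH:6]=[C:3](/c1cccc(Cl)c1)[CH:9]=[CH2:2])=[C:7]=O>>C[C:1]1=[CH:6][C:3](c2cccc(Cl)c2)=[CH:9][CH2:2][C:7]1=O`. The step drawn here, read from left to right, is a six-electron ring closure of a dienylketene to a cyclohexa-2,4-dienone.

C7-C2 is the one new bond on the product side, and it joins the two ends of the chain. No pair of atoms loses its connection outright. C7-C1 drops to a single bond. C6-C3 drops to a single bond. C9-C2 drops to a single bond. C1-C6 rises to a double bond. C3-C9 rises to a double bond.

The left-hand molecule is an open chain with a ketene at one end and a methylene at the other. C7 is the ketene carbon, double-bonded to oxygen and to C1. C1 carries a methyl group and is joined to C6, which bears one hydrogen. Next along is C3, which carries a chlorophenyl group with the chlorine meta to the point of attachment. C3 is joined to C9, which bears one hydrogen, and C2 at the far end bears two.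

The right-hand molecule is a six-membered carbon ring with a ketone in it. Starting from the carbonyl carbon, the ring atoms run C7, C1, C6, C3, C9, C2, and then back to C7. At the new bond, C7 is the ketone carbon, flanked by C1 and C2, and C2 is a ring methylene between C7 and C9.

Each reaction energy is taken between the minima at the two ends of the path; the comparison is of electronic energies in the gas phase; one set of geometries, optimised at B3LYP-D3(BJ)/def2-SVP, serves both levels. At M06-2X/def2-TZVP this step's reaction energy is -31.6 kcal/mol; at ωB97M-V/def2-TZVP it is -33.5 kcal/mol; that is a shift of -1.9 kcal/mol. Over 67 counted steps of this class, the same change of level shifts the reaction energy by -2.0 kcal/mol in the median, by -2.4 kcal/mol to -1.8 kcal/mol in eight of ten; this step is among those counted and lies inside that span. On a further step of the class, its reaction energy at M06-2X/def2-TZVP less 2.0 kcal/mol stands for the one at ωB97M-V/def2-TZVP, with a margin of 0.4 kcal/mol, as far as that span reaches from the median; the margin is on the shift between the two levels alone, not on how accurate either level is. This step by the rule: -31.6 kcal/mol less 2.0 kcal/mol comes to -33.6 kcal/mol; the calculation at ωB97M-V/def2-TZVP has -33.5 kcal/mol; the two values lie 0.1 kcal/mol apart, inside the margin.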